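What the forecaster could see was a drawing and a question. It had the two structures, the bonds that change, the level and the medium; it had no number of the calculation, neither an energy nor a length nor a bond order.

The drawn step is `N#Cc1cccc(-[c:2]2[n:3][n:11][cH:7][n:4][n:9]2)c1.CO[C:5]#[CH:1]>>CO[C:5]1=[CH:1][C@H:7]2[N:11]=[N:3][C@:2]1(c1cccc(C#N)c1)[N:9]=[N:4]2`. The step drawn here, read from left to right, is a Diels-Alder reaction of an azine with an alkyne. Partner A is `N#Cc1cccc(-[c:2]2[n:3][n:11][cH:7][n:4][n:9]2)c1`, which bears C2, N3, N4, C7, N9 and N11, and partner B is `[CH:1]#[C:5]OC`, which bears C1 and C5. The ring of partner A has six atoms, in the order C2, N3, N11, C7, N4, N9. C2 bears a phenyl ring with a cyano group, and C7 bears hydrogen. In partner B, C5 bears the methoxy group and C1 bears hydrogen. Two new bonds are drawn, C2-C5 and C7-C1. In the product, C2 and C7 are linked by three bridges of two atoms each: N3 and N11, N9 and N4, C5 and C1. The triple bond C5-C1 is drawn double there, and N3-N11 and N9-N4 are drawn double as well.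

The forecaster thought the barrier in free energy would be raised by the bending that the linear alkyne must undergo. Lost translational and rotational freedom should add to it as well. The forecaster pictured partner A as the electron-poor part of the pair and partner B as the electron-rich part. The forecaster reasoned that the methoxy group on C5 would polarize partner B. The forecaster argued that the drawn pairing would let the methoxy oxygen stabilize positive character on C5 and that C2 would gather negative character. The forecaster expected C7-C1 to be the shorter forming bond at the saddle point because it links the terminal alkyne carbon to the ring carbon without the aryl group. The forecaster reasoned that C2-C5 would be the longer forming bond because it joins the two substituted carbons. The forecaster inferred from those lengths that the transition state would be early.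

For the energies, unless something else is named, an energy here is a free energy (low modes after Grimme, 1 M) at PBE0-D3(BJ)/def2-SVP on geometries from B3LYP-D3(BJ)/def2-SVP in the gas phase and a barrier is counted from the separated molecules. Over the whole step the calculation gives a -37.8 kcal/mol reaction energy at PBE0-D3(BJ)/def2-SVP//B3LYP-D3(BJ)/def2-SVP in the gas phase, in free energy (low modes after Grimme, 1 M), between the separate, relaxed molecules of the two sides. The climb to the saddle point comes out as a 19.7 kcal/mol barrier at PBE0-D3(BJ)/def2-SVP//B3LYP-D3(BJ)/def2-SVP in the gas phase, in free energy (low modes after Grimme, 1 M), above the separated molecules. The blind forecast of 25.0 kcal/mol for the barrier in free energy (low modes after Grimme, 1 M) above the separated molecules at PBE0-D3(BJ)/def2-SVP//B3LYP-D3(BJ)/def2-SVP in the gas phase proved 5.3 kcal/mol too high. Of the two frontier pairings between the separated partners, the gap from the HOMO of partner A to the LUMO of partner B at B3LYP-D3(BJ)/def2-SVP, 8.2 eV, is larger than the gap from the HOMO of partner B to the LUMO of partner A at B3LYP-D3(BJ)/def2-SVP, 3.3 eV.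

The path runs in one stage, and its saddle point has a single imaginary frequency of 456i cm-1. The optimised structure places C7-C1 at 1.95 Å at the transition state. The forecast of 2.22 Å for C7-C1 proved 0.27 Å too long. At the aryl-bearing carbon the same structure shows C2-C5 at 2.59 Å. On that distance, the forecast of 2.48 Å for C2-C5 proved 0.11 Å too short, which counts as a hit. For scale, the path ends with C2-C5 at 1.51 Å at the product end of the path and C7-C1 at 1.48 Å.

The distances can now be set beside the electronic structure. By bond order is meant the Wiberg bond order in the IAO basis, by charge the IAO charge, at B3LYP-D3(BJ)/def2-SVP. For the new bonds, the bond order of C2-C5 at the transition state, 0.15, is smaller than that of C7-C1, 0.46. C2-C5 has made 15% of its change in bond order at the transition state, and C7-C1 has made 44% of its change in bond order. The two forming bonds have made 29% of their change in bond order on average. The alkyne unit at the saddle point has a bond order of 2.32 for C5-C1. The two nitrogen-nitrogen bonds of partner A stand at a bond order of 1.58 for N9-N4 and a bond order of 1.57 for N3-N11. The ring bonds at the aryl-bearing carbon show a bond order of 1.27 for C2-N9 and a bond order of 1.28 for C2-N3. Those at the opposite ring carbon show a bond order of 1.19 for N4-C7 and a bond order of 1.20 for N11-C7. Turning to the motion across the saddle point, of the stretching of the two forming bonds in the imaginary mode, C7-C1 makes up 77%. The blind forecast that the transition state would be early holds: this is an early transition state. For steps of this kind the more reliable ωB97M-V/def2-TZVP puts the barrier about 7 kcal/mol higher than PBE0-D3(BJ)/def2-SVP does. For steps of this kind ωB97M-V/def2-TZVP puts the reaction energy about 9 kcal/mol higher than PBE0-D3(BJ)/def2-SVP does, which would make it about -29 kcal/mol in free energy for this step.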